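`[CH:9]#[N+:1][O-:6].c1coc([C:2]#[N:4])n1>>c1coc(-[c:2]2[o:6][n:1][cH:9][n:4]2)n1`

`[CH:9]#[N+:1][O-:6].FC(F)(F)[C:2]#[N:4]>>FC(F)(F)[c:2]1[o:6][n:1][cH:9][n:4]1`

One class holds both reactions shown: taken from left to right as drawn, either one is a 1,3-dipolar cycloaddition of a nitrile oxide to a cyano group.

One change separates the two structures: the oxazol-2-yl member has an oxazol-2-yl group on C2 where the trifluoromethyl member has a trifluoromethyl group. The rest of the account covers both members. Left-hand side: two separate molecules, the nitrile oxide with the chain C9, N1, O6, and the partner whose cyano group has C2 triple-bonded to N4. The nitrile oxide carries a formal plus charge on N1 and a formal minus charge on O6. Right-hand side: one molecule, with a five-membered ring running C2, O6, N1, C9, N4 and back to C2. It has no formal charges. New bonds, two of them: C9-N4 and O6-C2. Neither has a counterpart on the left. No bond is gone outright as drawn, but C9-N1 and N4-C2, both triple on the left, are double on the right. Where the changed group sits: on C2 on both sides, bonded directly to an atom whose bonds change. On the left C2 is the cyano carbon; on the right it is the ring carbon between O6 and N4.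

Both reaction energies are defined alike: the difference between the separate, relaxed molecules of the two sides, with the left-hand side subtracted; the four reaction energies are electronic energies, computed for the gas phase; the structures of reactants and products were optimised once, at B3LYP-D3(BJ)/def2-SVP, and both levels use them; lower means more negative or less positive, and a lower member is named only where the two differ by more than 1.0 kcal/mol.

At B3LYP/def2-SVP the reaction energy of the oxazol-2-yl member is -53.8 kcal/mol and that of the trifluoromethyl member -55.3 kcal/mol: the trifluoromethyl member is lower in reaction energy by 1.5 kcal/mol.

The oxazol-2-yl member has a reaction energy of -57.0 kcal/mol at B3LYP-D3(BJ)/def2-SVP, the trifluoromethyl member one of -58.4 kcal/mol, so that the trifluoromethyl member lies 1.4 kcal/mol lower.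

On paper, the trifluoromethyl member's reaction forwards and the oxazol-2-yl member's backwards add up to an exchange, whose energy is the trifluoromethyl member's reaction energy less the oxazol-2-yl member's.

Putting B3LYP-D3(BJ)/def2-SVP in place of B3LYP/def2-SVP shifts the oxazol-2-yl member's reaction energy by -3.2 kcal/mol and the trifluoromethyl member's by -3.1 kcal/mol; that takes the difference from -1.5 kcal/mol to -1.4 kcal/mol: a change of 0.1 kcal/mol.

In this class, where 60 pairs of 45 reactions are counted, a reaction energy shifts by 4.4 kcal/mol in the median, a difference by 0.4 kcal/mol (sizes only); eight in ten differences change by 0.8 kcal/mol at most; for the 38 pairs that can be ranked at B3LYP/def2-SVP, the ranking at B3LYP-D3(BJ)/def2-SVP is the same in 38, reversed in none and too close to call in none; this pair was itself counted.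

In the case of one more pair from this class, take the difference as it stands at B3LYP/def2-SVP and use that value at B3LYP-D3(BJ)/def2-SVP: eight pairs out of ten stay within 0.8 kcal/mol; the lower member stays the lower in 38 of 38 pairs that can be ranked; for a single reaction energy the median shift is 4.4 kcal/mol, two times the difference's 0.4 kcal/mol or more; the accuracy of either level is not what these counts test.

In this pair the difference changes by 0.1 kcal/mol, within the rule's 0.8 kcal/mol; the trifluoromethyl member stays the lower member, at B3LYP/def2-SVP and at B3LYP-D3(BJ)/def2-SVP.

How often such an estimate holds was counted on some computed cases of the class; for further cases it may hold less often.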